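`[cH:3]1[c:4](c(Cl)c(Cl)cc1)[NH:6][C:1]([C:9](C)(C)[n:8]1cc(-c2ccc(-n3ccnc3C)cc2)n[n:7]1)=[O:5]`

A: The part that moves is the link C1-N6, the amide bond of this molecule: `[cH:3]1[c:4](c(Cl)c(Cl)cc1)[NH:6][C:1]([C:9](C)(C)[n:8]1cc(-c2ccc(-n3ccnc3C)cc2)n[n:7]1)=[O:5]`.

B: The motion is a rotation around the bond from carbon to nitrogen of an N-aryl amide.

A: Then let us read what sits on each end. C1 carries the carbonyl oxygen O5 and the fully substituted carbon C9, which holds two methyl groups and N8 of a five-membered ring with three nitrogens. N7 is the ring neighbour of N8. Beyond that ring lie a benzene ring and a methyl-bearing imidazole, both far from the moving part.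

B: And N6 carries H6 and C4, which belongs to a benzene ring with chlorines on adjacent carbons. One chlorine sits on the carbon beside C4; on the other flank stands C3 with its hydrogen.

A: Where do the numbers come from?

B: Both geometries and energies rest on OrbMol v2, a neural network potential.

A: The drawing gives one arrangement and leaves the rest open. Which neighbour of N6 faces O5 at each end of the motion?

B: At the outset C4 stands on the side of O5, and at the finish H6 does. The torsion O5-C1-N6-H6 goes from about 180° through 112° at the top to about 10°. The dihedral angle O5-C1-N6-C4 goes from about -5° through -115° at the top to about 180°. At the top C4 and H6 straddle the carbonyl plane and lean away from O5.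

A: What happens to the bond itself, and does N6 stay trigonal on the way?

B: C1-N6 goes from 1.36 Å through 1.44 Å at the top to 1.37 Å. The total of the bond angles around N6 moves from 360° through about 345° at the top to 359°. C1-O5 is 1.20 Å at the top, against 1.21 Å at the outset and 1.21 Å at the finish.

A: Does H6 keep its contact with the nitrogens of the five-membered ring?

B: At the outset the distance H6···N8 is 2.3 Å, at the top 2.9 Å, at the finish 3.8 Å. H6···N7 reads 2.7 Å at the top, against 2.2 Å at the outset and 4.0 Å at the finish.

A: Do the neighbouring bonds stay still while C1-N6 turns?

B: A turn about C9-C1 comes with the motion. N6-C4 turns as well on the way. The departure from flat about N6-C4 passes from about 15° through about 35° at the top to about 80°.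

A: What does the whole motion cost?

B: Barriers count from the starting minimum, in gas-phase electronic energy. The forward turn climbs a barrier of 13.0 kcal/mol. The path began from one starting conformer.

A: And where does it end up?

B: Counted from the start, the final form is 4.2 kcal/mol higher, which leaves 8.8 kcal/mol for the reverse step.

A: Is this the only route around the bond?

B: Just one of the two ways over the top was followed.

A: Which level of theory stands behind these energies?

B: The potential imitates ωB97M-V in def2-TZVPD.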